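Notes to self on the acetate plus benzylic bromide substitution: the blind reasoning comes first, the calculation after it.

What the forecaster could see: the two drawn reactants, the two products, the list of bonds that change, and the method and medium to be used. What it could not see: any energy, any distance, any bond order from the calculation. The whole reaction as drawn is `C[C:6](=O)[O-:1].N#Cc1ccc([CH2:7][Br:2])cc1>>C[C:6](=O)[O:1][CH2:7]c1ccc(C#N)cc1.[Br-:2]`. For naming, partner A is `C[C:6](=O)[O-:1]`, which bears O1 and C6, and partner B is `N#Cc1ccc([CH2:7][Br:2])cc1`, which bears Br2 and C7. Reading the drawing: O1 is the carboxylate oxygen that carries the formal negative charge, C7 is the methylene carbon between the ring and Br2, and the cyano group sits para to that methylene. The O1-C7 bond forms, and the C7-Br2 bond breaks, giving the ester `CC(=O)OCc1ccc(C#N)cc1` and free bromide.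

Now the forecaster's reasoning, kept short. The forecaster pictured a backside displacement in which the oxygen would come in opposite the bromine. It reasoned that the benzylic position should bring the barrier down, because the ring could spread out the charge at the reacting carbon. The cyano group was expected to help a little further. The forecaster judged acetate to be a middling nucleophile, since its charge would be shared over two oxygens. Bromide was thought to be a good leaving group. The forecaster assumed that the starting complex would be only weakly bound in a polar continuum, so that the barrier counted from it should come out moderate. For the geometry, the forecaster reasoned that an anionic oxygen displacing bromide at a carbon able to support some positive character should stretch both reacting bonds at the saddle point. It thought that bond making and bond breaking would be comparably advanced, so that the transition state should be central.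

On to the calculation, geometry before energy. The located saddle point has a single imaginary frequency of 358i cm-1, and the three reacting atoms make an angle O1-C7-Br2 of 169° at the transition state. Within that mode, of the stretching of the two forming and breaking bonds in the imaginary mode, O1-C7 makes up 56%.

The breaking bond: the optimised structures have C7-Br2 at 2.01 Å at the reactant end of the path and then C7-Br2 at 2.45 Å at the transition state. On this distance, the forecast of 2.45 Å for C7-Br2 came out exactly right, which counts as a hit.

The forming bond: the saddle point shows O1-C7 at 2.22 Å, and the ester ends up with O1-C7 at 1.44 Å at the product end of the path. The blind forecast of 2.05 Å for O1-C7 at the transition state came out 0.17 Å too short.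

Next question: how much of the way has each bond gone in electronic terms? A definition to keep straight: by bond order is meant the Wiberg bond order in the IAO basis, by charge the IAO charge, at B3LYP-D3(BJ)/ma-def2-SVP (with p functions on hydrogen). The structure carries an O1-C7 bond order of 0.23 at the transition state and a C7-Br2 bond order of 0.49. Put as progress, O1-C7 stands at 25% of its change in bond order, and C7-Br2 stands at 48% of its change in bond order. By this measure bond breaking runs ahead of bond making, so the two are less evenly advanced than the forecaster expected. Averaging over the pair, the two forming and breaking bonds have made 36% of their change in bond order on average. Also worth noting for later: along the path the bonds change in one stage. Where that places the saddle point along the path: the blind forecast that the transition state would be central does not hold: the saddle point is early.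

The charges, each atom at both places. Bromine goes from a charge of -0.14 e on Br2 at the reactant end of the path to a charge of -0.58 e on Br2 at the transition state. For the oxygen I have a charge of -0.74 e on O1 at the reactant end of the path and a charge of -0.60 e on O1 at the transition state. The carbon between them has a charge of -0.25 e on C7 at the reactant end of the path and a charge of -0.10 e on C7 at the transition state.

Finally the energies. Convention for everything below: what follows is electronic energy at ωB97M-V/def2-TZVP on geometries from B3LYP-D3(BJ)/ma-def2-SVP (with p functions on hydrogen) in a conductor-like polarizable continuum model of acetonitrile wherever nothing else is named, with each barrier counted from the complex of the two partners; the geometries were optimised in that medium too. Across the whole step I find a -23.0 kcal/mol reaction energy in electronic energy between the minima at the two ends of the path at ωB97M-V/def2-TZVP//B3LYP-D3(BJ)/ma-def2-SVP (with p functions on hydrogen) in a conductor-like polarizable continuum model of acetonitrile. The climb to the saddle point is a barrier in electronic energy above the complex of the two partners at ωB97M-V/def2-TZVP//B3LYP-D3(BJ)/ma-def2-SVP (with p functions on hydrogen) in a conductor-like polarizable continuum model of acetonitrile that comes to 13.6 kcal/mol. Against that number, the blind forecast of 15.0 kcal/mol for the barrier in electronic energy above the complex of the two partners at ωB97M-V/def2-TZVP//B3LYP-D3(BJ)/ma-def2-SVP (with p functions on hydrogen) in a conductor-like polarizable continuum model of acetonitrile came out 1.4 kcal/mol too high, which counts as a hit.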